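`F/[CH:8]=[CH:1]/[CH:9]=[CH2:2].N#CCOC(=O)[CH:7]=[CH2:4]`

What sits on the atoms that react? Every member brings a substituted diene together with one and the same alkene, `[CH2:4]=[CH:7]C(=O)OCC#N`. On that alkene, C7 carries the ester group, whose oxygen leads on to a methylene bearing a cyano group, and C4 is a bare methylene end. On the diene, C2 is a bare methylene end, C9 and C1 carry one hydrogen each, and C8 carries one hydrogen and the group that varies.

Which bonds change? C2-C7 forms and C8-C4 forms, and the two molecules become one. C9-C1 rises to a double bond. C2-C9 drops to a single bond, C1-C8 drops to a single bond, and C7-C4 drops to a single bond. At the transition state of each member the reacting atoms form a ring of six atoms. For the fluoro member the whole change is written `F/[CH:8]=[CH:1]/[CH:9]=[CH2:2].N#CCOC(=O)[CH:7]=[CH2:4]>>N#CCOC(=O)[C@H:7]1[CH2:2][CH:9]=[CH:1][C@@H:8](F)[CH2:4]1`. The product ring, here `N#CCOC(=O)[C@H:7]1[CH2:2][CH:9]=[CH:1][C@@H:8](F)[CH2:4]1`, has its double bond between C9 and C1. C4 is the methylene that links C7, with the ester group, to C8, with the varied group.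

What differs from member to member? The fluoro member starts from `[CH2:2]=[CH:9]/[CH:1]=[CH:8]/F`, the methyl member from `[CH2:2]=[CH:9]/[CH:1]=[CH:8]/C`, the bromo member from `[CH2:2]=[CH:9]/[CH:1]=[CH:8]/Br`, the nitro member from `[CH2:2]=[CH:9]/[CH:1]=[CH:8]/[N+](=O)[O-]` and the chloro member from `[CH2:2]=[CH:9]/[CH:1]=[CH:8]/Cl`. The alkene stays the same in all of them, and the change sits directly on a reacting atom, C8, at one end of the diene. The members fall into three groups as drawn. In the fluoro, bromo and chloro members a single halogen atom is bonded to C8. In the methyl member C8 is bonded to a carbon, and in the nitro member to a nitrogen that bears two oxygens.

What might one foresee from these drawings alone? The forecaster reasoned that an alkene with an ester group would pair best with a diene high in electron density. It reasoned that the barrier should depend on how well the group on C8 raised that density. The forecaster expected that the methyl group would raise it and give the lowest barrier of the five. The forecaster expected that the nitro group would deplete the diene and give the highest barrier. It reasoned that all three halogens would withdraw through the bonds and donate through their lone pairs, and that they would land between methyl and nitro. The forecaster mistakenly thought that the heavier halogens would mix their lone pairs better into the diene, when in fact their lone pairs overlap less well with a carbon π system than fluorine's do. It judged that fluorine would withdraw most strongly and, by the same mistake, that it would contribute least through its tight lone pairs, though fluorine is the best π donor of the three. The forecaster expected that bromo would lie below chloro and chloro below fluoro.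

How high are the barriers in the calculation? Unless something else is named, an energy here is an electronic energy at ωB97M-V/def2-TZVP on geometries from B3LYP-D3(BJ)/def2-SVP in the gas phase, and a barrier is counted from the separated molecules. The blind forecast that the barriers would rise in the order the methyl member, the bromo member, the chloro member, the fluoro member and the nitro member stays open: the calculation does not settle it: in rising order of the barrier in electronic energy above the separated molecules at ωB97M-V/def2-TZVP//B3LYP-D3(BJ)/def2-SVP in the gas phase: the nitro member, 14.1 kcal/mol, and the fluoro member, 14.6 kcal/mol, and the methyl member, 14.6 kcal/mol, and the bromo member, 14.8 kcal/mol, and the chloro member, 14.9 kcal/mol, about the same. Across the five members the calculation finds a range of 0.8 kcal/mol between the lowest and the highest value of the barrier in electronic energy above the separated molecules at ωB97M-V/def2-TZVP//B3LYP-D3(BJ)/def2-SVP in the gas phase in the series.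

What energy separates the starting molecules from the finished ring in each case? The calculation arrives at a reaction energy for the fluoro member of -47.9 kcal/mol in electronic energy between the separate, relaxed molecules of the two sides at ωB97M-V/def2-TZVP//B3LYP-D3(BJ)/def2-SVP in the gas phase. Beside it stands a reaction energy for the methyl member of -45.8 kcal/mol in electronic energy between the separate, relaxed molecules of the two sides at ωB97M-V/def2-TZVP//B3LYP-D3(BJ)/def2-SVP in the gas phase. Then comes a reaction energy for the bromo member of -49.3 kcal/mol in electronic energy between the separate, relaxed molecules of the two sides at ωB97M-V/def2-TZVP//B3LYP-D3(BJ)/def2-SVP in the gas phase. With the group bonded through nitrogen, the computed value is a reaction energy for the nitro member of -47.2 kcal/mol in electronic energy between the separate, relaxed molecules of the two sides at ωB97M-V/def2-TZVP//B3LYP-D3(BJ)/def2-SVP in the gas phase. The remaining case is a reaction energy for the chloro member of -48.4 kcal/mol in electronic energy between the separate, relaxed molecules of the two sides at ωB97M-V/def2-TZVP//B3LYP-D3(BJ)/def2-SVP in the gas phase.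

The next question concerns the bonds at the saddle point, and here bond orders are Wiberg bond orders in the IAO basis, at B3LYP-D3(BJ)/def2-SVP. Where on the way from the separate molecules to the ring does that saddle point lie? The transition state is early in all five members. The two forming bonds have made 34% of their change in bond order on average at the transition state of the fluoro member, and the two forming bonds have made 35% of their change in bond order on average at the transition state of the methyl member. The two forming bonds have made 35% of their change in bond order on average at the transition state of the bromo member, and the two forming bonds have made 35% of their change in bond order on average at the transition state of the nitro member. The two forming bonds have made 36% of their change in bond order on average at the transition state of the chloro member.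

How do the two new bonds compare within one member? One of them, C8-C4, ends on the atom that bears the varied group, and the other, C2-C7, ends on the atom that bears the ester group. Take the fluoro case. C2-C7 has made 26% of its change in bond order at the transition state of the fluoro member, and C8-C4 has made 43% of its change in bond order. At the transition state of the fluoro member, C8-C4 is further along than C2-C7. Now the methyl case. C2-C7 has made 26% of its change in bond order at the transition state of the methyl member, and C8-C4 has made 43% of its change in bond order. At the transition state of the methyl member, C8-C4 is further along than C2-C7. Three cases remain, each with its own group on C8. C2-C7 has made 28% of its change in bond order at the transition state of the bromo member, and C8-C4 has made 43% of its change in bond order. C2-C7 has made 29% of its change in bond order at the transition state of the nitro member, and C8-C4 has made 42% of its change in bond order. C2-C7 has made 28% of its change in bond order at the transition state of the chloro member, and C8-C4 has made 43% of its change in bond order.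

How evenly do the two bonds change in each member? The calculation assigns a synchronicity of 0.77 at the transition state of the fluoro member, a synchronicity of 0.75 at the transition state of the methyl member and a synchronicity of 0.79 at the transition state of the bromo member. The other two groups on C8 come with a synchronicity of 0.82 at the transition state of the nitro member and a synchronicity of 0.79 at the transition state of the chloro member.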